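`CC(=O)[N:1](C)[CH:9]=[CH2:7]`

An acetyl group and a methyl group sit on the reacting nitrogen N1 of the left-hand structure in `CC(=O)[N:1](C)[CH:9]=[CH2:7]>>CC(=O)[N@@+:1]1(C)[CH2:7][CH-:9]1`. The steps of one class all share one pattern of changing bonds between the same elements; in this step a carbon-nitrogen bond forms and a carbon-carbon double bond becomes a single bond; the members are steps that start from one molecule, taken from a public data set and computed anew. In the steps of one class the same bonds change and the same ones share an atom; the members have at most 10 non-hydrogen atoms.

What else does the reactant carry at these atoms? It is one uncharged open-chain molecule, and no second partner takes part. The third substituent on N1 is a vinyl group, attached through C9. C9 carries one hydrogen and is doubly bonded to C7, a methylene end with two hydrogens. The acetyl group is joined to N1 through its carbonyl carbon, so the nitrogen bears three carbon groups and no hydrogen.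

Which atoms must be joined? N1 and C7 have no bond between them as drawn, and C9 stands between them. N1-C7 is the new bond that forms, and C9-C7 drops to a single bond.

What is new in the product? A three-membered ring now contains the nitrogen and both vinyl carbons. N1 bears four carbon substituents and a formal positive charge, and it is drawn with a defined configuration. C9 bears one hydrogen and a formal negative charge, which leaves the molecule with no net charge.

Geometries from B3LYP-D3(BJ)/def2-SVP; on them electronic energies in the gas phase, barriers from the minimum at the reactant end of the path.

-2.9 kcal/mol: by so much this step's barrier moves from B3LYP-D3(BJ)/def2-SVP, 89.2 kcal/mol, to ωB97M-V/def2-TZVP, 86.3 kcal/mol. That move has a median of -0.5 kcal/mol in its class (96 steps computed alike) and runs from -3.4 kcal/mol to +2.8 kcal/mol in eight of ten: this step lies inside that span.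

In the median the class hardly moves, by -0.5 kcal/mol: what matters is the allowance; take the barrier at B3LYP-D3(BJ)/def2-SVP of a next step computed alike and add the median of its class; the barrier at ωB97M-V/def2-TZVP should lie within 3.3 kcal/mol of that: in the class itself that held for eight of ten or more of the steps. If nothing is added, this step's barrier at B3LYP-D3(BJ)/def2-SVP is 2.9 kcal/mol off the one at ωB97M-V/def2-TZVP; adding the median gives 88.7 kcal/mol and leaves 2.4 kcal/mol: within the allowance. The 96 steps counted include this step.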